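`C[SiH2:2][C:4](C1CC1)=[O:7]`

The forecaster pictured silicon bridging C4 and O7 on the way through this step: `C[SiH2:2][C:4](C1CC1)=[O:7]>>C[SiH2:2][O:7][C:4]C1CC1`.

As drawn, from left to right, this step is a 1,2-shift of silicon from carbon to oxygen in an acylsilane.

What do the drawn structures settle? On the left, Si2 carries a methyl group and two hydrogens and is bonded to C4, which also bears the cyclopropyl ring and the carbonyl oxygen O7. On the right, Si2 is bonded to O7. Si2-C4 breaks and Si2-O7 forms. C4-O7 drops to a single bond. The cyclopropyl ring stays on C4, and C4 ends with two bonds, one to O7 and one to the ring.

How high should the climb be? The forecaster reasoned that the two-coordinate carbon would be costly and that the step would run uphill. It thought that the new silicon-oxygen bond and the lost carbonyl double bond would partly offset each other. The forecaster argued that the oxygen lone pair and the bent bonds of the cyclopropyl ring would donate into the empty orbital at that carbon, and that this would moderate the cost. The forecaster inferred its barrier from that uphill course and from the bridging geometry.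

Where should the saddle point lie between the two ends? An uphill step should place it on the product side. The forecaster expected Si2-O7 to be largely formed at that point and still somewhat longer than a full single bond. It expected Si2-C4 to be stretched beyond its normal length. The forecaster judged that the carbon-oxygen bond would have relaxed toward a single bond by then. A late transition state would be the result.

Does a saddle point connect the two ends? The calculation locates one with a single imaginary frequency of 158i cm-1, and the path runs in one stage.

Which motion makes up that mode? Si2-O7 makes up 41% of the stretching of the two forming and breaking bonds in the imaginary mode, and Si2-C4 makes up 59% of the stretching of the two forming and breaking bonds in the imaginary mode.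

What do the two changing bonds measure? The bond that breaks starts with Si2-C4 measuring 1.95 Å at the reactant end of the path. Next comes Si2-C4 measuring 2.04 Å at the transition state, and on that distance the forecast of 2.20 Å for Si2-C4 turned out 0.16 Å too long. The bond that forms reaches Si2-O7 measuring 1.73 Å at the product end of the path. On the way there, the optimised structure has Si2-O7 measuring 1.84 Å at the transition state. The forecast of 1.90 Å for Si2-O7 turned out 0.06 Å too long, which counts as a hit.

How high is the climb? For the energies of this step, unless something else is named, an energy here is an electronic energy at ωB97M-V/def2-TZVP on geometries from B3LYP-D3(BJ)/def2-SVP in the gas phase and a barrier is counted from the reactant at its lowest located minimum. The far end of the step comes out with a reaction energy of 24.5 kcal/mol at ωB97M-V/def2-TZVP//B3LYP-D3(BJ)/def2-SVP in the gas phase, in electronic energy, between the reactant and the product, each at its lowest located minimum. A change of surroundings enters next: going from the gas phase to the SMD (solvation model based on density) continuum model of acetonitrile at B3LYP-D3(BJ)/def2-SVP, in electronic energy, moves the barrier, counted from the reactant at its lowest located minimum, by 0.3 kcal/mol: the two values count as about the same. The other continuum medium tells its own part: going from the gas phase to the SMD (solvation model based on density) continuum model of toluene at B3LYP-D3(BJ)/def2-SVP, in electronic energy, moves the barrier, counted from the reactant at its lowest located minimum, by 0.2 kcal/mol: the two values count as about the same. For the saddle point and its neighbouring minima across the methods, on the geometries optimised at B3LYP-D3(BJ)/def2-SVP, the saddle point's and those of the minima on both sides, the barrier in electronic energy above the reactant at its lowest located minimum in the gas phase comes to 35.7 kcal/mol at B3LYP-D3(BJ)/def2-SVP, 28.8 kcal/mol at M06-2X/def2-TZVP, 35.3 kcal/mol at PBE0-D3(BJ)/def2-SVP, 30.7 kcal/mol at PBE0-D3(BJ)/def2-TZVP and 28.8 kcal/mol at ωB97M-V/def2-TZVP. The blind forecast of 30.0 kcal/mol for the barrier in electronic energy above the reactant at its lowest located minimum at ωB97M-V/def2-TZVP//B3LYP-D3(BJ)/def2-SVP in the gas phase turned out 1.2 kcal/mol too high, which counts as a hit.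

Where does the charge sit along the way? Bond orders are Wiberg bond orders in the IAO basis and charges are IAO charges, at B3LYP-D3(BJ)/def2-SVP. The silicon atom carries a charge of 0.70 e on Si2 at the reactant end of the path and then a charge of 0.95 e on Si2 at the transition state. The oxygen shows a charge of -0.40 e on O7 at the reactant end of the path and then a charge of -0.48 e on O7 at the transition state. The carbon between them has a charge of 0.14 e on C4 at the reactant end of the path and then a charge of 0.05 e on C4 at the transition state.

How far have the bonds come at the saddle point? The calculation has a bond order of 0.43 for Si2-O7, a bond order of 0.52 for Si2-C4 and a bond order of 1.53 for C4-O7. Si2-O7 stands at 59% of its change in bond order, and Si2-C4 stands at 43% of its change in bond order. Si2-O7 is further along than Si2-C4 at the transition state. On average the two forming and breaking bonds stand at 51% of their change in bond order at the transition state. The blind forecast that the transition state would be late does not hold: this is a central transition state.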